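`CC(C)C[C@@H:1]1[C:8](C)=[CH:9][C:5]1=O`

An isobutyl group sits on C1 of the reactant and a methyl group on C8, and C5, the ring neighbour of C1, carries the carbonyl oxygen. C9, between C8 and C5, bears a single hydrogen, and C1 bears one as well. The reaction as drawn is `CC(C)C[C@@H:1]1[C:8](C)=[CH:9][C:5]1=O>>CC(C)C/[CH:1]=[C:8](\C)[CH:9]=[C:5]=O`. The left-hand structure has a four-membered ring that holds one carbon-carbon double bond. That double bond joins C8 to C9. Both sides of the arrow hold the same atoms. As drawn, from left to right, this step is an electrocyclic ring opening of a cyclobutenone to a vinylketene.

Reading across the arrow, C1-C5 breaks, and it is the one bond that the drawing loses. The two ends of that bond are C1, with its isobutyl group, and C5, with its oxygen. C1-C8 rises to a double bond. C5-C9 rises to a double bond, which leaves C5 bound to C9 and to oxygen as the central carbon of the ketene. C8-C9 drops to a single bond. The isobutyl group stays on C1 and the methyl group stays on C8, so the chain of carbons C1, C8, C9 and C5 runs open from end to end.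

From these structures the forecaster reasoned that four electrons would move. The forecaster expected C1 and C5 to twist in the same sense as the bond between them lengthened. The forecaster argued that openings of this kind should need a strong thermal push. The forecaster reasoned that a vinylketene should bring no special stabilization to the far end of the step. The forecaster concluded that the transition state should be central. The forecaster pictured C1-C5 as substantially stretched there, with the new pi bonds still unfinished. The forecaster assumed that no intermediate would appear. The forecaster concluded that bond breaking and twisting should run as one process through a single transition state.

The path now runs from the ring toward the ketene. Barriers are counted from the minimum at the reactant end of the path; unless something else is named they are given in electronic energy, in the gas phase, at B3LYP-D3(BJ)/def2-SVP. Bond orders are Wiberg bond orders in the IAO basis and charges are IAO charges. The bond to look at along the way is C5-C1, the link between the two ends. 27% into the stretch of the path in which the bonds change, the electronic energy at B3LYP-D3(BJ)/def2-SVP in the gas phase stands at 16.9 kcal/mol above the minimum at the reactant end of the path; C5-C1 is 1.81 Å long (bond order 0.76). The next thing to ask is where the highest point of the path stands. The transition state lies at 54% of the stretch of the path in which the bonds change. How high is that point? The climb comes out as a barrier of 24.5 kcal/mol in electronic energy above the minimum at the reactant end of the path at B3LYP-D3(BJ)/def2-SVP in the gas phase. Beside it stands a barrier of 27.3 kcal/mol in electronic energy above the minimum at the reactant end of the path at ωB97M-V/def2-TZVP//B3LYP-D3(BJ)/def2-SVP in the gas phase. Against this height, the blind forecast of 32.0 kcal/mol for the barrier in electronic energy above the minimum at the reactant end of the path at B3LYP-D3(BJ)/def2-SVP in the gas phase lies 7.5 kcal/mol over the calculated value. How far along is the breaking of C5-C1? C5-C1 is half changed at 51% of the stretch of the path in which the bonds change. Turning to position, the blind forecast that the transition state would be central holds: judged by how far the bond changes have come, the transition state is central. Past the top, the pair to look at again is C1 and C5. 75% into the stretch of the path in which the bonds change, the electronic energy at B3LYP-D3(BJ)/def2-SVP in the gas phase stands at 19.6 kcal/mol above the minimum at the reactant end of the path; C5-C1 is 2.29 Å long (bond order 0.20). The point at 75% of that stretch is not the path's end: its energy stands 20.2 kcal/mol above the minimum at the product end of the path. The step has a reaction energy of -0.6 kcal/mol in electronic energy between the minima at the two ends of the path at B3LYP-D3(BJ)/def2-SVP in the gas phase. The blind forecast that the path would run in one stage holds: the path has a single stage.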